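Both molecules carry the same skeleton. In `C[C:3](=[O:6])[N:7](C)[C:1](N)=O` the nitrogen N7 is bonded to the acetyl carbon C3, to the carbamoyl carbon C1 and to a methyl group. In `C[C:3](=[O:6])[N:7](O)[C:1](N)=O` a hydroxy group stands on N7 in place of that methyl group, and every other atom is unchanged.

The drawn reaction `C[C:3](=[O:6])[N:7](C)[C:1](N)=O>>C/[C:3]([O:6][C:1](N)=O)=[N:7]\C` moves the carbamoyl group from nitrogen to oxygen. C1-O6 forms and N7-C1 breaks. The atoms C1, O6, C3 and N7 make up a ring of four atoms at the transition state. The varied group sits directly on N7, an atom that gives up a bond.

How high is the climb, and what does the exchange on N7 do to it? For the energies, what follows is electronic energy at ωB97M-V/def2-TZVP on geometries from B3LYP-D3(BJ)/def2-SVP in the gas phase wherever nothing else is named, with each barrier counted from the minimum at the reactant end of the path. The calculation gives that going from the methyl member to the hydroxy member raises the barrier in electronic energy above the minimum at the reactant end of the path at ωB97M-V/def2-TZVP//B3LYP-D3(BJ)/def2-SVP in the gas phase by 3.3 kcal/mol, from 47.7 kcal/mol to 51.0 kcal/mol.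

The changed group stands on N7. The bond to ask about next is the one that N7 gives up. How long is it at each saddle point? The calculation gives that N7-C1 at the transition state of the methyl member, 1.92 Å, and C1-N7 at the transition state of the hydroxy member, 1.93 Å, are about the same.

How far has that bond gone in bond order? Here bond orders are Wiberg bond orders in the IAO basis, at B3LYP-D3(BJ)/def2-SVP. By this count, the share of its change in bond order that N7-C1 has made at the transition state of the methyl member, 61%, and the share of its change in bond order that C1-N7 has made at the transition state of the hydroxy member, 63%, are about the same.

The other end of the migrating carbon is the new bond to O6. How far has it come in each member? The calculation gives that the share of its change in bond order that C1-O6 has made at the transition state of the hydroxy member, 41%, is smaller than that at the transition state of the methyl member, 47%. Within the hydroxy member, C1-N7 is further along than C1-O6 at the transition state of the hydroxy member.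

Where on the path does the saddle point lie? By the calculation, the transition state is central in both members.

Where does the step end in energy? The calculation gives that the reaction energy in electronic energy between the minima at the two ends of the path at ωB97M-V/def2-TZVP//B3LYP-D3(BJ)/def2-SVP in the gas phase for the methyl member, 21.0 kcal/mol, is higher than that for the hydroxy member, 15.4 kcal/mol.

The length of the new bond is still open. For C1-O6 the calculation gives that C1-O6 at the transition state of the methyl member, 1.76 Å, is shorter than that bond at the transition state of the hydroxy member, 1.85 Å.

Which C1-O6 distance goes with the lower barrier in this pair?

In this pair the lower barrier in electronic energy above the minimum at the reactant end of the path at ωB97M-V/def2-TZVP//B3LYP-D3(BJ)/def2-SVP in the gas phase goes with the shorter C1-O6 distance at the transition state.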